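Looking at `C=C` and `C=C(C)N` on the board, the forecaster thought at once of a closed exchange among four atoms. It reasoned that two sigma bonds would have to go and two would have to come within one small ring. The forecaster argued that overlap in such a ring should be poor, and it expected nothing like a catalyst or a polar leaving group to steady any charge. The forecaster judged that the lone pair on nitrogen would be spread into the neighbouring double bond, so that the nitrogen should attack an unactivated alkene carbon only reluctantly. It thought the methyl group should count for little. The barrier was therefore expected to be very high.

Let us write the step out with labels, so that we all point at the same atoms: `C=[CH2:5].C=C(C)[NH2:4]>>C=C(C)[NH:4][CH:5]=C.[H][H]`. Reading the drawing, N4-C5 forms and H4-H5 forms. C5-H5 breaks and N4-H4 breaks. The four reacting atoms, C5, N4, H4 and H5, make up the ring at the saddle point. The products are `C=CNC(=C)C` and `[H][H]`.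

On the geometry, the forecaster pictured the two hydrogens as close to each other at the saddle point, with their new bond expected to be well developed. It expected the bond from carbon to hydrogen to be stretched but not gone. The forecaster reasoned that the bonds given up should be about as strong as those gained, so that the two sides should lie close in energy. The forecaster concluded that a transition state with so much reorganisation shared between both sides should be central.

Now we put the saddle point beside that picture. The calculation gives lengths of 1.45 Å for H4-H5 and 1.50 Å for N4-C5 and 1.74 Å for C5-H5 and 1.10 Å for N4-H4 at the transition state. Before we talk about how much bonding sits in those contacts, a word on the bookkeeping: bond orders are Wiberg bond orders in the IAO basis and charges are IAO charges, at B3LYP-D3(BJ)/def2-SVP on the data set's geometries. For the two new bonds, the bond order of H4-H5 at the transition state, 0.18, is smaller than that of N4-C5, 0.90. For the two old ones, the bond order of C5-H5 at the transition state, 0.34, is smaller than that of N4-H4, 0.65. Set against reactant and product, N4-C5 stands at 80% of its change in bond order at the transition state, and C5-H5 stands at 64% of its change in bond order. For the two bonds to H4, N4-H4 stands at 30% of its change in bond order, and H4-H5 stands at 18% of its change in bond order. Over the ring as a whole, on average the four forming and breaking bonds stand at 48% of their change in bond order. The charges are worth a glance too: the calculation gives H5 with a charge of -0.37 e and H4 with a charge of 0.24 e.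

Next we ask how high this saddle point stands, and for that we fix the convention: the level is B3LYP-D3/TZVP in the gas phase and the energies are given in electronic energy, unless something else is named; a barrier is counted from the separate reactants, each as the data set optimised it on its own. The energies are the RGD1 data set's own, at B3LYP-D3/TZVP; the set assigned the saddle point to this reaction with a trained classifier and reports no path followed from it at a DFT level; bond orders and charges are ours, at B3LYP-D3(BJ)/def2-SVP on the data set's geometries. The calculation gives a barrier of 88.6 kcal/mol in electronic energy at B3LYP-D3/TZVP in the gas phase (above the separate reactants, each as the data set optimised it on its own). Between the two sides it gives a reaction energy of 12.0 kcal/mol in electronic energy at B3LYP-D3/TZVP in the gas phase (between the molecules of the two sides, each as the data set optimised it on its own). At this level, that is further uphill than the forecaster's guess that the two sides would lie close in energy. For the back reaction we have a reverse barrier in electronic energy at B3LYP-D3/TZVP in the gas phase (above the separate products, each as the data set optimised it on its own) that comes to 76.6 kcal/mol.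

So we go down the board item by item. On the barrier: the blind forecast of 85.0 kcal/mol for the barrier in electronic energy at B3LYP-D3/TZVP in the gas phase (above the separate reactants, each as the data set optimised it on its own) was 3.6 kcal/mol too low. On the place of the saddle point between the two sides: the blind forecast that the transition state would be central holds: the saddle point is central. On the contact between the two hydrogens: the blind forecast of 1.02 Å for H4-H5 at the transition state was 0.43 Å too short. On the bond from the vinylic carbon to its hydrogen: the forecast of 1.45 Å for C5-H5 was 0.29 Å too short.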